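At the reactant end of the path every bond still stands as drawn in the one starting molecule, `C[Se@:1](=[O:3])[CH2:9][CH:6]1CCCC1`. Read from left to right, the whole step is `C[Se@:1](=[O:3])[CH2:9][CH:6]1CCCC1>>C[Se:1][OH:3].C1CC[C:6](=[CH2:9])C1`. As drawn, from left to right, this step is a selenoxide syn elimination.

Take the starting molecule atom by atom, the way one reads a substrate ahead of planning a reaction. Se1 carries three groups: a methyl group, the oxygen O3, drawn with a double bond, and the methylene carbon C9. The drawing marks Se1 as a stereocentre. C9 bears two hydrogens and links Se1 to C6. C6 is a tertiary carbon, a member of a saturated carbocycle of five atoms, and the other four ring atoms are plain methylene groups. Besides its two ring neighbours and C9, C6 bears one hydrogen, H6, and that is the one hydrogen on the carbon next to C9. The ring carries no other substituent, and apart from selenium and its oxygen the molecule holds nothing but carbon and hydrogen.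

Now the changes, all in the same step. The H6-C6 bond breaks, and H6-O3 is the new bond. The C9-Se1 bond breaks as well, so the carbon arm comes away from selenium. C6-C9 rises to a double bond, and Se1-O3 drops to a single bond. At the saddle point the reacting atoms Se1, O3, H6, C6 and C9 form a ring of five atoms. That ring of reacting atoms is a different one from the carbocycle, and C6 is the one atom they share.

Two molecules come out at the far end of the path. One is `[CH2:9]=[C:6]1CCCC1`, methylenecyclopentane: the carbocycle is intact, C6 carries no hydrogen any more, and C9 is now a terminal methylene group joined to the ring by the double bond. The other is `C[Se:1][OH:3]`, in which selenium keeps its methyl group and is joined to an oxygen that now carries H6. The methyl group and the ring bonds stay as drawn throughout.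

Energies are electronic, at B3LYP-D3(BJ)/def2-SVP in the gas phase, counted from the minimum at the reactant end of the path; how far a bond has come means the share made of its change in Wiberg bond order between the path's two ends. 18.8 kcal/mol up to the saddle point, -9.2 kcal/mol from end to end of the path. At the saddle point H6-O3 measures 1.32 Å (bond order 0.38), H6-C6 measures 1.29 Å (bond order 0.50) and C9-Se1 measures 2.48 Å (bond order 0.47). The 35 steps of its class, computed alike, have a median of 46% for how far the three forming and breaking bonds have come at the saddle point, and eight of ten lie between 44% and 48%; here it is 45% on the mean: this step lies at the lower edge of that span, within a point of its end. Of these steps the half with a reaction energy of -6.7 kcal/mol or under has its saddle points at a median of 46%, the other half at 47%: within a point of each other: in this class the two halves do not part; this step is of the more downhill half. Its class beside two others computed alike, in the order of their median reaction energies; each gives that median and the median of how far the bonds have come at the saddle points: a 1,3-dipolar cycloaddition of a nitrile ylide to an alkene, 168 steps: -61.8 kcal/mol, 23%; this step's class, 35 steps: -6.7 kcal/mol, 46%; a loss of dihydrogen from a five-membered ring (a 1,4-elimination across the ring), 159 steps: +9.0 kcal/mol, 47%. In this step's class the bonds have come within 2 points of the class's median in eight of ten or more of the steps: so much to allow for on a next step of the class. This step's barrier is better taken from ωB97M-V/def2-TZVP, which on the same geometries gives 26.6 kcal/mol. At ωB97M-V/def2-TZVP the median reaction energy for the 1,3-dipolar cycloaddition of a nitrile ylide to an alkene would be about -70 kcal/mol in place of -61.8 kcal/mol.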